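What could the forecaster see, and what was hidden? It saw the drawn structures, the list of bonds that change, and the level and medium of the calculation. It saw no energy, no length and no bond order.

What do the structures themselves say? The reactant is `[H]/N=[CH:5]/[C:1](C)=[C:7](/C)[C:3](C)(C)[CH3:9]`, a single molecule. The products are three: `C[C:3](C)=[CH2:9]`, `C[C:1]#[C:7]C` and `N=[CH2:5]`. Between the two pictures C9-H9 breaks, C3-C7 breaks and C1-C5 breaks, while C5-H9 forms. In the drawn structures C3-C9 rises to a double bond and C1-C7 to a triple bond. The reacting atoms H9, C9, C3, C7, C1 and C5 make up a ring of six atoms at the saddle point.

How did the forecaster arrive at a barrier? The forecaster reasoned that two carbon-carbon single bonds and one bond from carbon to hydrogen are given up in one step. It reasoned that only one new bond to hydrogen and some extra multiple bonding come back in return. The forecaster thought the alkyne a costly fragment to make from an alkene. The barrier should therefore, in the forecaster's view, stand above that of an ordinary retro-ene step.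

Where did it place the transition state? The forecaster argued that three breaking bonds and an energy-consuming reaction should push the transition state toward the products. It expected a late one.

What did it think of the two lengths? The forecaster reasoned that the imine fragment would have to be largely detached before the alkyne could form, so that C1-C5 should be much extended. The hydrogen was expected to be more than midpoint transferred to C5, and the forecaster pictured a C5-H9 distance to suit.

What does the saddle point look like in the calculation? It shows C5-H9 at 1.17 Å and C9-H9 at 1.55 Å and C3-C7 at 2.26 Å and C1-C5 at 2.03 Å at the transition state. On the two bonds to the hydrogen: C5-H9 at the transition state, 1.17 Å, is shorter than C9-H9, 1.55 Å. On the two carbon-carbon bonds: C1-C5 at the transition state, 2.03 Å, is shorter than C3-C7, 2.26 Å.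

How is the bonding counted? Here by bond order is meant the Wiberg bond order in the IAO basis, by charge the IAO charge, at B3LYP-D3(BJ)/def2-SVP on the data set's geometries. For the hydrogen, the calculation gives a bond order of 0.67 for C5-H9 at the transition state and a bond order of 0.25 for C9-H9. For the carbon-carbon bonds that break: the bond order of C3-C7 at the transition state, 0.35, and that of C1-C5, 0.38, are about the same. The two bonds of the ring that stay show a bond order of 1.47 for C3-C9 at the transition state and a bond order of 2.31 for C7-C1.

How far has each bond changed? For the hydrogen: C5-H9 has made 72% of its change in bond order, and C9-H9 has made 74% of its change in bond order. For the skeleton: at the transition state, C3-C7 and C1-C5 are about equally far along. Over the whole ring, on average the four forming and breaking bonds stand at 68% of their change in bond order at the transition state.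

How are the energies given? For all that comes next, the level is B3LYP-D3/TZVP in the gas phase and the energies are given in electronic energy, unless something else is named; a barrier is counted from the reactant as the data set optimised it on its own. The energies are the RGD1 data set's own, at B3LYP-D3/TZVP; the set assigned the saddle point to this reaction with a trained classifier and reports no path followed from it at a DFT level; bond orders and charges are ours, at B3LYP-D3(BJ)/def2-SVP on the data set's geometries.

How high is the saddle point? The calculation gives a 104.4 kcal/mol barrier in electronic energy at B3LYP-D3/TZVP in the gas phase (above the reactant as the data set optimised it on its own).

What separates the two sides? The calculation gives a reaction energy in electronic energy at B3LYP-D3/TZVP in the gas phase (between the molecules of the two sides, each as the data set optimised it on its own) that comes to 47.9 kcal/mol.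

And the way back? For the three products the calculation gives a 56.4 kcal/mol reverse barrier in electronic energy at B3LYP-D3/TZVP in the gas phase (above the separate products, each as the data set optimised it on its own).

What became of the forecast, item by item? On the barrier: the blind forecast of 58.0 kcal/mol for the barrier in electronic energy at B3LYP-D3/TZVP in the gas phase (above the reactant as the data set optimised it on its own) came out 46.4 kcal/mol too low. On the place of the transition state: the blind forecast that the transition state would be late holds: this is a late transition state. On the new bond to hydrogen: the blind forecast of 1.35 Å for C5-H9 at the transition state came out 0.18 Å too long. On the bond to the imine carbon: the forecast of 2.15 Å for C1-C5 came out 0.12 Å too long, which counts as a hit.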